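Take the bonds that have to be made in `Clc1ccc([C:4]#[N+:6][S-:2])cc1.CS[C:3]#[C:7]C>>CS[c:3]1[c:4](-c2ccc(Cl)cc2)[n:6][s:2][c:7]1C`: they are C4-C3 and S2-C7. As drawn, from left to right, this step is a 1,3-dipolar cycloaddition of a nitrile sulfide to an alkyne.

What stands on the left? The nitrile sulfide `[S-:2][N+:6]#[C:4]c1ccc(Cl)cc1` has a chain of C4, N6 and S2, with a triple bond C4-N6, a formal plus charge on N6 and a formal minus charge on the terminal S2. Its partner, the alkyne `C[C:7]#[C:3]SC`, holds the triple bond C3-C7, and its two ends carry different groups.

Which ends meet? In the new bond C4-C3, the carbon with the para-chlorophenyl group meets the carbon with the methylthio group. In the new bond S2-C7, the terminal sulfur meets the carbon with the methyl group.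

And what stands on the right? You get one molecule, `CSc1c(-c2ccc(Cl)cc2)nsc1C`, an isothiazole, whose five-membered ring is new. Count the atoms and you find nothing left over: every atom of the two reactants is in the product. The product is drawn as a neutral ring, with the formal plus and minus charges gone.

Which bonds are gone, then? As drawn, no pair of bonded atoms comes apart. What you lose are two triple bonds, C4-N6 and C3-C7. Both atom pairs remain joined, as bonds of the new ring.

The geometries, the harmonic frequencies and the energies all come from one level, B3LYP-D3(BJ)/def2-SVP in the gas phase; both reaction energies are differences between the separate, relaxed molecules of the two sides, product side less reactant side; the class is one in which two molecules become one. This step's reaction energy is -78.6 kcal/mol in electronic energy and -74.9 kcal/mol with zero-point energy: a correction of +3.7 kcal/mol. Every vibration keeps some energy even at absolute zero, its zero-point energy; where two molecules join, part of their translation and rotation turns into new vibrations, which add to the product side's zero-point energy. For the 22,029 computed steps of whatever class in which two molecules become one, the largest with 28 non-hydrogen atoms, the correction has a median of +4.5 kcal/mol, and four in five lie between +3.4 kcal/mol and +5.6 kcal/mol; so a step of no known class is estimated by its electronic reaction energy plus 4.5 kcal/mol, with 1.1 kcal/mol as the margin. That count is mostly of cycloadditions, though, and a whole class of any kind can lie outside its margin. Counting this class alone, 396 steps give a median correction of +4.1 kcal/mol, four in five between +3.6 kcal/mol and +4.8 kcal/mol; this step's own correction lies inside that range. The finer rule puts the reaction energy with zero-point energy of a further step of the class at its electronic reaction energy plus 4.1 kcal/mol, margin 0.7 kcal/mol, as far as that range reaches from the median; the two margins come from how far the corrections scatter; the error of the level itself is in neither. On this step, by the count of molecules alone, -78.6 kcal/mol plus 4.5 kcal/mol gives -74.1 kcal/mol, 0.8 kcal/mol from the computed -74.9 kcal/mol: inside the count's margin of 1.1 kcal/mol. By the class's median, -78.6 kcal/mol plus 4.1 kcal/mol, the estimate for this step is -74.5 kcal/mol: a gap of 0.4 kcal/mol to the computed -74.9 kcal/mol, inside the class's margin of 0.7 kcal/mol; of the two the class's rule lands nearer.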